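Which groups sit at the reacting atoms of this reaction as drawn, `COC(=O)[C@H:4]([CH3:5])[N+:8](C)(C)[O-:6]>>COC(=O)[CH:4]=[CH2:5].C[N:8](C)[OH:6]`? As drawn, from left to right, this step is a Cope elimination.

Start with the carbon that bears the nitrogen. C4 holds four different groups: a hydrogen, the methyl ester group, the carbon C5 and the nitrogen N8. It is a stereocentre, drawn with a defined configuration. C5 is a methyl carbon, and H5 is one of its three hydrogens.

What sits on the nitrogen? N8 carries two methyl groups besides C4 and O6, which makes four bonds to nitrogen and a formal positive charge. O6 is bonded to N8 alone and bears the formal negative charge. The reactant is an amine oxide, neutral overall, and its charged pair of atoms stands on the carbon next to the ester carbonyl.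

Which bonds change? H5-C5 breaks and H5-O6 forms, and the hydrogen ends up on oxygen. C4-N8 breaks, and this parts the molecule in two. C5-C4 rises to a double bond. The bond between nitrogen and oxygen stays in place as a single bond, and the ester group and the two methyl groups on nitrogen keep all their bonds.

What stands on each side of the break? One product is `[CH2:5]=[CH:4]C(=O)OC`, methyl acrylate: C4 now bears the ester group, one hydrogen and the double bond to C5, which has become a methylene end. The stereocentre is gone. The other product is `C[N:8](C)[OH:6]`, dimethylhydroxylamine: N8 has three single bonds, O6 bears the former H5, and both formal charges have disappeared.

Both barriers count from the reactant at its lowest located minimum, at B3LYP-D3(BJ)/def2-SVP in the gas phase, with geometries and harmonic frequencies of that level; in this class one molecule passes through the saddle point. Added here is the change in zero-point energy, the energy that a molecule's vibrations keep even at absolute zero. In electronic energy 12.8 kcal/mol, with zero-point energy 8.8 kcal/mol: this reaction's correction comes to -4.0 kcal/mol. Four in five of 63 counted reactions of the class show a correction from -4.8 kcal/mol to -3.5 kcal/mol, median -4.3 kcal/mol. Among these reactions a correction of -4.3 kcal/mol brought the electronic barrier to the one with zero-point energy, within a margin of 0.8 kcal/mol, in at least four cases in five. Here: 12.8 kcal/mol less 4.3 kcal/mol leaves 8.5 kcal/mol, against 8.8 kcal/mol computed: 0.3 kcal/mol apart, inside the margin. On the same geometries the more reliable ωB97M-V/def2-TZVP gives this step an electronic barrier of 24.7 kcal/mol.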